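The question set: follow the step `COC(=O)[CH:8]=[N+:3]=[N-:2].COC(=O)[C:4]#[C:7]C(F)(F)F>>COC(=O)[C@H:8]1[N:3]=[N:2][C:7](C(F)(F)F)=[C:4]1C(=O)OC` from its reactant end to its product end, and say where its transition state lies and how high it stands.

The reactants are the diazo compound `COC(=O)[CH:8]=[N+:3]=[N-:2]` and the alkyne `COC(=O)[C:4]#[C:7]C(F)(F)F`. In the diazo compound, C8 carries an ester group and one hydrogen, and it is bonded to N3, which is bonded in turn to the terminal nitrogen N2. As drawn, N3 bears a positive formal charge and N2 a negative one. In the alkyne, C4 carries an ester group and C7 a trifluoromethyl group, and these two carbons are joined by a triple bond. So an ester group stands on C8 and another on C4, the trifluoromethyl group stands on C7, and N2 carries no substituent at all.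

The drawn product `COC(=O)[C:4]1=[C:7](C(F)(F)F)[N:2]=[N:3][C@@H:8]1C(=O)OC` holds a ring of five atoms. Two bonds form, C8-C4 and N2-C7, and these close that ring. C8-N3 drops to a single bond. C4-C7, a triple bond on the left of the arrow, is drawn as a double bond in the ring. C8 keeps its hydrogen and its ester group. No formal charge remains in the drawn product.

As drawn, from left to right, this step is a 1,3-dipolar cycloaddition of a diazo compound to an alkyne.

The answer now needs numbers. Unless something else is named, an energy here is an electronic energy at B3LYP-D3(BJ)/def2-SVP in the gas phase and a barrier is counted from the complex of the two partners. By bond order is meant the Wiberg bond order in the IAO basis.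

The atoms to watch are C8 and C4 on one side, N2 and C7 on the other. Once 2% of the stretch of the path in which the bonds change lies behind, the electronic energy at B3LYP-D3(BJ)/def2-SVP in the gas phase has come to 10.1 kcal/mol above the complex of the two partners; C8-C4 measures 2.66 Å (bond order 0.06), N2-C7 measures 2.56 Å (0.06).

Where does the transition state lie? 37% of the stretch of the path in which the bonds change lies before the transition state.

How far have the bond changes come there? Judged by how far the bond changes have come at the transition state, 28% on average (under 40% early, over 60% late), the transition state is early; the per cent of the stretch says where it lies on the way, which is another measure.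

How high does the transition state stand? The calculation gives a 17.6 kcal/mol barrier at B3LYP-D3(BJ)/def2-SVP in the gas phase, in electronic energy, above the complex of the two partners. Beside it stands an 18.6 kcal/mol barrier at ωB97M-V/def2-TZVP//B3LYP-D3(BJ)/def2-SVP in the gas phase, in electronic energy, above the complex of the two partners. The path runs in one stage.

On the product side of the transition state, C8-C4 and N2-C7 are again the bonds to read. Once 96% of the stretch of the path in which the bonds change lies behind, the electronic energy at B3LYP-D3(BJ)/def2-SVP in the gas phase has come to 24.0 kcal/mol below the complex of the two partners; C8-C4 measures 1.54 Å (bond order 0.95), N2-C7 measures 1.51 Å (1.02). The point at 96% of that stretch is not the path's end: its energy stands 16.0 kcal/mol above the minimum at the product end of the path. For this step, the calculation arrives at a -40.0 kcal/mol reaction energy at B3LYP-D3(BJ)/def2-SVP in the gas phase, in electronic energy, between the minima at the two ends of the path.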